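The groups at the reacting atoms can be read straight from the reaction as drawn, `C1CC1[C:3]#[CH:4].C[BH:7]C>>C[B:7](C)[C:3](C1CC1)=[CH2:4]`. On the left stand two molecules, the alkyne `C#CC1CC1` and the borane `CBC`. On the right stands one molecule, the alkene `C=C(B(C)C)C1CC1`. The step drawn here, read from left to right, is a hydroboration of an alkyne by a free monomeric borane, boron and hydrogen adding to one side over four centres.

C3 is the inner carbon of the alkyne. It carries the cyclopropyl group and is joined to C4 by the triple bond. C4 is the terminal carbon, and the one substituent it carries on the left is a hydrogen atom of its own. No carbon group stands on C4. The cyclopropyl group is a ring of three carbon atoms, and it is drawn unchanged on both sides of the arrow. Its attachment carbon is the direct neighbour of C3, and that places the ring next to the reacting atoms. B7 is the boron atom of the borane, and it carries two methyl groups and the hydrogen H7.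

Two bonds form and one breaks. C3-B7 forms between the inner alkyne carbon and boron. C4-H7 forms between the terminal carbon and the hydrogen that boron carries on the left. B7-H7 breaks. C3-C4 is a triple bond on the left and a double bond on the right. Both new bonds lie on the two carbons of that one linkage, with boron on the carbon that bears the cyclopropyl group and H7 on the terminal carbon.

The product can be read atom by atom. C3 now bears B7, the cyclopropyl group and the double bond to C4. C4 has become a methylene end, with the former H7 and its own hydrogen on it. B7 keeps both methyl groups and has C3 as its third substituent in the place of H7. Every atom of the two reactants stands in the one product, and no bond to a methyl group is among those that change. How far have the three bonds come at the saddle point?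

At B3LYP-D3(BJ)/def2-SVP in the gas phase: electronic energies, counted from the complex of the two partners; a bond's progress is the share made of its change in Wiberg bond order between the path's two ends. 5.9 kcal/mol is the barrier, -45.7 kcal/mol the reaction energy. The saddle point in numbers: C3-B7 1.79 Å (bond order 0.52), C4-H7 1.83 Å (bond order 0.13) and B7-H7 1.25 Å (bond order 0.76). The 92 steps of its class, computed alike, have a median of 28% for how far the three forming and breaking bonds have come at the saddle point, and eight of ten lie between 21% and 34%; here it is 28% on the mean: this step lies inside that span. These steps split at their median reaction energy, -48.9 kcal/mol: the more downhill half has its saddle points at a median of 26%, the other half at 29%: 3 points apart, the more downhill half the less far along, but step by step the tie is weak (a correlation of +0.27 between reaction energy and progress; under +0.50): in this class the two halves do not part clearly; this step is of the less downhill half. Three classes computed alike, in the order of their median reaction energies, each with that median and with the median of how far the bonds have come at its saddle points: this step's class, 92 steps: -48.9 kcal/mol, 28%; a 1,3-dipolar cycloaddition of an azimine to an alkene, 227 steps: -29.2 kcal/mol, 38%; a [1,7]-sigmatropic hydrogen shift, 381 steps: -0.7 kcal/mol, 50%. Eight of ten or more of the steps of this step's class keep within 7 points of its median; allow for as much on a next step of the class.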